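In `CC[C:6]#[N+:4][CH-:8][C:7]1=[C:10]([CH3:5])CCC1>>CC/[CH:6]=[N:4]/[CH:8]=[C:7]1/CCC[C:10]1=[CH2:5]`, one bond has to form, H5-C6, and one has to break, H5-C5. As drawn, from left to right, this step is a [1,6] shift of hydrogen from a methyl group, cis to the dipole on the far carbon of the vinyl group, to the nitrile carbon of a C-vinyl nitrile ylide, giving a 2-azatriene.

What does the drawing fix? C5 is a methyl carbon on C10, and C10 is double-bonded to C7. The reactant holds a five-membered ring, and both of these alkene carbons belong to it. C7 carries C8, which has the formal negative charge. C8 is joined to N4, which has the formal positive charge, and N4 is triply bonded to C6, which bears an ethyl group. H5 has to pass from C5 to C6, and between those two atoms stand C10, C7, C8 and N4. The product demands changes along that path as well: C5-C10 rises to a double bond, C7-C8 rises to a double bond, C10-C7 drops to a single bond, and N4-C6 drops to a double bond.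

A sceptic begins with distances, and the two ends of the path are the place to begin. The calculation has an H5-C5 distance of 1.10 Å at the reactant end of the path and an H5-C6 distance of 1.11 Å at the product end of the path. How long are the two bonds to H5 at the saddle point? The optimised structure has lengths of 1.41 Å for H5-C6 and 1.33 Å for H5-C5 at the transition state.

Distances to two different carbon atoms leave open how far each bond has come, and bond orders have to speak to that. Here the bond orders are of Wiberg's kind, in the IAO basis and the charges are IAO charges, at B3LYP-D3(BJ)/def2-SVP. The transition state has H5-C6 with a bond order of 0.42 at the transition state and H5-C5 with a bond order of 0.51. H5-C6 has made 45% of its change in bond order, and H5-C5 has made 46% of its change in bond order. Is either bond further on? H5-C5 and H5-C6 are about equally far along at the transition state.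

Where does that place the structure, and is there any intermediate on the way? This is a central transition state, and the path runs in one stage.

What has happened to the atoms between C5 and C6 by then? That structure has C5-C10 with a bond order of 1.26 at the transition state and C7-C8 with a bond order of 1.29. Beside them stand C10-C7 with a bond order of 1.48 and N4-C8 with a bond order of 1.41.

What charge does the moving hydrogen carry? The calculation assigns a charge of 0.13 e on H5 at the reactant end of the path and a charge of 0.13 e on H5 at the transition state.

Only now comes the question of height. Unless something else is named, an energy here is an electronic energy at ωB97M-V/def2-TZVP on geometries from B3LYP-D3(BJ)/def2-SVP in the gas phase and a barrier is counted from the reactant at its lowest located minimum. How much does the answer depend on the method? Keeping the structures of the saddle point and of the minima on both sides as B3LYP-D3(BJ)/def2-SVP gave them, the barrier in electronic energy above the reactant at its lowest located minimum in the gas phase is 15.1 kcal/mol at B3LYP-D3(BJ)/def2-SVP, 17.4 kcal/mol at M06-2X/6-31G(d), 19.2 kcal/mol at M06-2X/def2-TZVP, 16.8 kcal/mol at ωB97X-D/6-311+G(d,p) and 18.1 kcal/mol at ωB97M-V/def2-TZVP. And with a continuum around the molecule? The barrier, counted from the reactant at its lowest located minimum, rises by 1.6 kcal/mol on the way from the gas phase into the SMD (solvation model based on density) continuum model of acetonitrile, at B3LYP-D3(BJ)/def2-SVP, in electronic energy.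

Where does the step end? The hydrogen shift closes with a reaction energy of -24.9 kcal/mol at ωB97M-V/def2-TZVP//B3LYP-D3(BJ)/def2-SVP in the gas phase, in electronic energy, between the reactant and the product, each at its lowest located minimum.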